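What actually changes when this furan-bearing ketene closes, and which bonds do I follow?

Good question, so let us go slowly and begin with the groups around the reacting atoms in the drawing: `O=[C:9]=[C:7](c1ccco1)/[CH:5]=[CH:3]\[CH:2]=[CH2:8]>>O=[C:9]1[CH2:8][CH:2]=[CH:3][CH:5]=[C:7]1c1ccco1`.

The step drawn here, read from left to right, is a six-electron ring closure of a dienylketene to a cyclohexa-2,4-dienone.

Take the left side atom by atom. C9 is the ketene carbon: it bears the oxygen by a double bond, carries no hydrogen, and is doubly bonded to C7. C7 carries no hydrogen either. Besides C9, it holds two groups: a furan ring, joined through the ring carbon next to the furan oxygen, and the diene chain, which starts at C5. That chain runs through C5, C3, C2 and C8, with double bonds at C5-C3 and C2-C8 and a single bond at C3-C2. The double bond C5-C3 is drawn cis, with C7 and C2 on the same side. C5, C3 and C2 each bear one hydrogen, and C8 is a methylene end with two hydrogens and no other group. The two ends of this six-carbon stretch are C9 and C8.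

Now follow the bonds. One bond forms, C9-C8, and no bond breaks as drawn. Along the stretch, C9-C7 drops to a single bond, C7-C5 rises to a double bond, C5-C3 drops to a single bond, C3-C2 rises to a double bond, and C2-C8 drops to a single bond. The furan ring and the carbon-oxygen double bond on C9 stay as drawn.

New in `O=[C:9]1[CH2:8][CH:2]=[CH:3][CH:5]=[C:7]1c1ccco1` is a six-membered carbon ring of C9, C8, C2, C3, C5 and C7: C9 is now a ring ketone carbon, C8 a ring methylene bonded to C9, and C7 bears the furan ring.

Barriers from the reactant at its lowest located minimum, in electronic energy, in the gas phase, on geometries optimised at B3LYP-D3(BJ)/def2-SVP.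

This step's barrier is 13.1 kcal/mol at M06-2X/def2-TZVP and 12.5 kcal/mol at ωB97M-V/def2-TZVP: it moves by -0.6 kcal/mol.

The 63 steps of its class computed alike show -0.7 kcal/mol in the median for that change, eight of ten between -1.1 kcal/mol and -0.5 kcal/mol: this step lies inside that span.

For a next step of this class computed alike: add the class's median to the barrier at M06-2X/def2-TZVP and allow for 0.4 kcal/mol: so near the sum came to the barrier at ωB97M-V/def2-TZVP in eight of ten or more of these steps.

On this step itself 13.1 kcal/mol with the median added gives 12.4 kcal/mol, 0.1 kcal/mol from the 12.5 kcal/mol at ωB97M-V/def2-TZVP: within that allowance.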